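Which bonds have to be made and broken in `Clc1cccc([C@@H:3]([F:7])[CH2:1][SiH3:9])c1>>[F:7][SiH3:9].Clc1cccc([CH:3]=[CH2:1])c1`?

The step drawn here, read from left to right, is a four-centre beta-elimination of a 2-substituted ethylsilane.

One bond has to be made, Si9-F7, and two have to be broken, Si9-C1 and C3-F7. C1-C3 rises to a double bond.

On the reactant side stands one molecule, `[F:7][C@@H:3]([CH2:1][SiH3:9])c1cccc(Cl)c1`. Its backbone is a chain of two carbons, C1 and C3, and the two atoms that become bonded to each other, Si9 and F7, sit one on each carbon. C1 is a methylene carbon that carries the silyl group, with Si9 joined to three hydrogens. C3 is a stereocentre: it carries F7, one hydrogen and a benzene ring whose chlorine stands meta to the chain.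

On the product side stand two molecules. One is fluorosilane, `[F:7][SiH3:9]`, the small molecule that holds the new Si9-F7 bond. The other is meta-chlorostyrene, `[CH2:1]=[CH:3]c1cccc(Cl)c1`, in which C3 and C1 make up the vinyl group, with C3 on the ring and C1 as the terminal methylene. C3 is a stereocentre on the reactant side alone: on the product side it has three neighbours, and the double bond to C1 is one of its links.

The class is one in which one molecule becomes two; the level is B3LYP-D3(BJ)/def2-SVP in the gas phase, for geometries and harmonic frequencies too; a reaction energy here is the product side's energy less the reactant side's, taken between the separate, relaxed molecules of the two sides; 298.15 K, every species an ideal gas at 1 atm. This step has an electronic reaction energy of -9.5 kcal/mol; in free energy it stands at -22.7 kcal/mol: a correction of -13.2 kcal/mol. One molecule ends as two, so vibration has turned into free motion: the entropy term alone comes to -11.5 kcal/mol; zero-point energy and thermal enthalpy make up the other -1.7 kcal/mol of the correction. Over all 8,144 computed steps in which one molecule becomes two, whatever their class, none larger than 24 non-hydrogen atoms, -15.1 kcal/mol is the median correction, and from -17.1 kcal/mol to -13.3 kcal/mol lie four in five; where no class is known, take 15.1 kcal/mol off the electronic reaction energy and keep a margin of 2.0 kcal/mol. The margin is too narrow for some kinds of splitting, though, which take off about 18 kcal/mol. Among 158 counted steps of this class the median correction is -13.3 kcal/mol; -14.4 kcal/mol to -12.7 kcal/mol holds four in five; this step lies inside that range. With the class known, take 13.3 kcal/mol off a further step's electronic reaction energy to get the one in free energy, with a margin of 1.1 kcal/mol, that range's farthest reach from its median; the two margins come from how far the corrections scatter; the error of the level itself is in neither. This step by the coarser rule: -24.6 kcal/mol, against -22.7 kcal/mol from the calculation, a gap of 1.9 kcal/mol, inside that rule's margin of 2.0 kcal/mol. By the class's median, -9.5 kcal/mol less 13.3 kcal/mol, the estimate for this step is -22.8 kcal/mol: a gap of 0.1 kcal/mol to the computed -22.7 kcal/mol, inside the class's margin of 1.1 kcal/mol; of the two the class's rule lands nearer.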